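Two bonds have to be made in `C[CH:8]=[N+:5]=[N-:1].CN(C)C(=O)[C:2]#[N:3]>>CN(C)C(=O)[C:2]1=[N:3][N:1]=[N:5][C@@H:8]1C`: C8-C2 and N1-N3. No bond is broken outright. C8-N5 drops to a single bond, and C2-N3 drops to a double bond.

As drawn, from left to right, this step is a 1,3-dipolar cycloaddition of a diazo compound to a nitrile.

What is the left-hand molecule? It is diazoethane. C8, N5 and N1 stand in a chain joined by two double bonds, with a formal positive charge on N5 and a formal negative charge on N1. C8 is the carbon end of this chain and bears a methyl group and one hydrogen. N1 is the nitrogen end and bears no substituent.

What is the right-hand molecule? It has a cyano group, with C2 triple-bonded to N3, attached to the carbonyl carbon of a dimethylamide group. C2 bears that carbonyl carbon, and N3 is terminal.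

Which ends of the two molecules meet? The carbon end of the diazo chain meets the carbon of the cyano group, and the nitrogen end of the chain meets the nitrogen of the cyano group. At the saddle point, the reacting atoms C8, N5, N1, N3 and C2 form a ring of five atoms.

What is new in the product? It is a neutral molecule with a ring of five atoms, closed by the new bonds C8-C2 and N1-N3, with N3, N1 and N5 in a row. C8 now bears its methyl group, its hydrogen, N5 and C2, and it is a stereocentre drawn in one configuration. C2 still carries the dimethylamide carbonyl.

The geometries come from B3LYP-D3(BJ)/def2-SVP; the barriers, electronic energies in the gas phase, count from the separated molecules.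

The barrier of this step: 11.8 kcal/mol at M06-2X/def2-TZVP; 10.5 kcal/mol at ωB97M-V/def2-TZVP; the move, -1.3 kcal/mol.

Eight of ten of the 44 steps of its class computed alike show a move between -2.8 kcal/mol and -1.0 kcal/mol, with a median of -1.7 kcal/mol: this step lies inside that span.

The barrier at M06-2X/def2-TZVP with the class's median added came within 1.1 kcal/mol of the barrier at ωB97M-V/def2-TZVP in eight of ten or more of these steps: allow for as much on a next step of the class.

On this step itself 11.8 kcal/mol with the median added gives 10.1 kcal/mol, 0.4 kcal/mol from the 10.5 kcal/mol at ωB97M-V/def2-TZVP: within that allowance; taken as it is, the barrier at M06-2X/def2-TZVP misses that at ωB97M-V/def2-TZVP by 1.3 kcal/mol; this step is one of the 44 steps counted.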